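When I get a drawing like this, I look at what sits on the reacting atoms: `CC(=O)O/[CH:3]=[CH:1]/[CH:8]=[CH:7]/C.FC[CH:9]=[O:6]>>CC(=O)O[C@@H:3]1[CH:1]=[CH:8][C@H:7](C)[O:6][C@@H:9]1CF`. At one end of the four-carbon chain, C3 carries the acetoxy group through its oxygen; at the other end, C7 carries a methyl group. Between them, C1 and C8 carry hydrogen alone. On the aldehyde, C9 is the carbonyl carbon, with a fluoromethyl group beside it, and O6 is the carbonyl oxygen, with nothing else on it. The step drawn here, read from left to right, is a hetero-Diels-Alder reaction of a diene with a heterodienophile. The new bonds are plain to draw: C3-C9 forms and C7-O6 forms, which closes a six-membered ring with one oxygen in it. C9-O6 drops to a single bond, C3-C1 and C8-C7 drop to single bonds, and C1-C8 rises to a double bond, so the ring keeps one carbon-carbon double bond, between C1 and C8. The acetoxy group, the methyl group and the fluoromethyl group all end up on ring carbons.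

The saddle point of this step is endo, with the reacting atoms in a ring of six atoms. It and the minima on both sides were optimised at B3LYP-D3(BJ)/def2-SVP, and each other level here is a single point on those geometries. That leaves open questions for anyone who picks a barrier out of a paper. How high is this barrier at each level? How far apart do the levels put it? And what does each level give for the energy of the whole step?

What follows is electronic energy at B3LYP-D3(BJ)/def2-SVP in the gas phase, with each barrier counted from the separated molecules, wherever nothing else is named. For a change of basis set with the functional kept, going from B3LYP-D3(BJ)/def2-SVP to B3LYP-D3(BJ)/def2-TZVP//B3LYP-D3(BJ)/def2-SVP, in electronic energy in the gas phase, raises the barrier, counted from the separated molecules, by 5.7 kcal/mol. For a second functional, going from B3LYP-D3(BJ)/def2-SVP to M06-2X/6-31G(d)//B3LYP-D3(BJ)/def2-SVP, in electronic energy in the gas phase, raises the barrier, counted from the separated molecules, by 2.2 kcal/mol. For that second functional on the other basis set, going from B3LYP-D3(BJ)/def2-SVP to M06-2X/def2-TZVP//B3LYP-D3(BJ)/def2-SVP, in electronic energy in the gas phase, raises the barrier, counted from the separated molecules, by 6.7 kcal/mol. For a third functional, going from B3LYP-D3(BJ)/def2-SVP to ωB97X-D/def2-TZVP//B3LYP-D3(BJ)/def2-SVP, in electronic energy in the gas phase, raises the barrier, counted from the separated molecules, by 9.0 kcal/mol.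

Now the barriers themselves. Level after level on the same structures (the saddle point and the minima on both sides, from B3LYP-D3(BJ)/def2-SVP), the barrier in electronic energy above the separated molecules in the gas phase reads 13.6 kcal/mol at B3LYP-D3(BJ)/def2-SVP, 19.3 kcal/mol at B3LYP-D3(BJ)/def2-TZVP, 15.8 kcal/mol at M06-2X/6-31G(d), 20.3 kcal/mol at M06-2X/def2-TZVP and 22.6 kcal/mol at ωB97X-D/def2-TZVP.

Now the energy of the whole step, from the separate molecules to the six-membered ring. Taking the levels in the same order, the step has a reaction energy of -28.6 kcal/mol at B3LYP-D3(BJ)/def2-SVP in the gas phase, in electronic energy, between the separate, relaxed molecules of the two sides. Next comes a reaction energy of -21.5 kcal/mol at B3LYP-D3(BJ)/def2-TZVP//B3LYP-D3(BJ)/def2-SVP in the gas phase, in electronic energy, between the separate, relaxed molecules of the two sides. The second functional brings a reaction energy of -35.9 kcal/mol at M06-2X/6-31G(d)//B3LYP-D3(BJ)/def2-SVP in the gas phase, in electronic energy, between the separate, relaxed molecules of the two sides, and then a reaction energy of -30.1 kcal/mol at M06-2X/def2-TZVP//B3LYP-D3(BJ)/def2-SVP in the gas phase, in electronic energy, between the separate, relaxed molecules of the two sides. The third functional has a reaction energy of -27.4 kcal/mol at ωB97X-D/def2-TZVP//B3LYP-D3(BJ)/def2-SVP in the gas phase, in electronic energy, between the separate, relaxed molecules of the two sides.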